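Bonds to make and break, read off `C[N:1](C[CH:3](C)[OH:8])[CH:2]=[O:7]>>C[N:1](C[C:3](C)=[O:8])[CH2:2][OH:7]`: C2-H3 and O7-H8 form, C3-H3 and O8-H8 break. This step is classed by the bonds that change in it: a carbon-hydrogen bond forms, a hydrogen-oxygen bond forms, a carbon-hydrogen bond breaks, a hydrogen-oxygen bond breaks, a carbon-oxygen single bond becomes a double bond and a carbon-oxygen double bond becomes a single bond; the other members are steps that start from one molecule, taken from two public data sets and computed anew, that share this pattern. The sorting looks at the changing bonds and at which of them share an atom, at nothing beyond in the molecule; the members hold up to 10 non-hydrogen atoms.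

Now the molecule itself. The reactant is a formamide with a secondary alcohol on its side chain. N1 carries a methyl group, the formyl carbon C2 and a methylene group, and that methylene links N1 to C3. Note for later: C2 and C3 are three bonds apart, through N1 and the methylene. C2 bears its own hydrogen and is double-bonded to O7. C3 bears a methyl group, H3 and the hydroxyl oxygen O8, and H8 sits on O8. Both hydrogens come from the alcohol end and both land on the formyl group, one on its carbon and one on its oxygen. C3-O8 rises to a double bond and C2-O7 drops to a single bond. At the saddle point six of the seven named atoms form a ring, with N1 outside it. New in the product: a ketone at C3, and on N1 a hydroxymethyl group whose carbon C2 bears the former H3 beside its original hydrogen.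

Counted from the minimum at the reactant end of the path: electronic energies, gas phase, geometries from B3LYP-D3(BJ)/def2-SVP throughout. From B3LYP/def2-SVP to B3LYP-D3(BJ)/def2-SVP this step's barrier goes from 59.1 kcal/mol to 58.4 kcal/mol: by -0.7 kcal/mol. In its class, 80 steps computed alike, the same change comes to -0.5 kcal/mol in the median and to between -1.2 kcal/mol and +0.1 kcal/mol in eight of ten: this step lies inside that span. A small median move, -0.5 kcal/mol: the allowance is what to mind; take the barrier at B3LYP/def2-SVP of a next step computed alike and add the median of its class; the barrier at B3LYP-D3(BJ)/def2-SVP should lie within 0.7 kcal/mol of that: in the class itself that held for eight of ten or more of the steps. Left as it stands, this step's 59.1 kcal/mol at B3LYP/def2-SVP lies 0.7 kcal/mol from its barrier at B3LYP-D3(BJ)/def2-SVP; the class's median added gives a sum of 58.6 kcal/mol, 0.2 kcal/mol away: within the allowance. This step is one of the 80 steps counted.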